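The forecaster thought at once of a ketene adding across the carbonyl group of an aldehyde to give a four-membered lactone. Partner A is `O=[C:6]=[CH:7]C(F)(F)F`, which bears C6 and C7, and partner B is `COC(=O)OC[CH:2]=[O:9]`, which bears C2 and O9. On the drawn structures, C7 carries the trifluoromethyl group and C2 carries a methylene bearing the carbonate group. O9 has to bond to C6 and C2 to C7, so the ring closes through C2, C7, C6 and O9.

The forecaster reasoned that the step would pass through a single transition state, with the two new bonds forming very unevenly. It reasoned that the lone pair on O9 should reach the central ketene carbon C6 well before C7-C2 would develop. The forecaster assumed that the low-lying orbital of the ketene lay on C6. The trifluoromethyl group was thought to make C6 a better acceptor for O9. The carbonate chain on the aldehyde side was thought to be too remote to matter much. The forecaster judged that the barrier from the complex of the two molecules would be lower than for the parent ketene, and it guessed a figure on that ground. The forecaster pictured C6-O9 at the transition state as a bond well on its way, and it pictured C7-C2 as still long. It concluded that the transition state would be central overall.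

Now to the calculation. There, the path has a single stage, and the saddle point has a single imaginary frequency of 423i cm-1. Next come the frontier orbitals of the two molecules. The gap from the HOMO of partner A to the LUMO of partner B at B3LYP-D3(BJ)/def2-SVP, 6.6 eV, is larger than the gap from the HOMO of partner B to the LUMO of partner A at B3LYP-D3(BJ)/def2-SVP, 5.4 eV. A word on terms: by bond order is meant the Wiberg bond order in the IAO basis, by charge the IAO charge, at B3LYP-D3(BJ)/def2-SVP. Partner A has taken up 0.11 e of charge at the transition state, and partner B has given up 0.11 e of charge at the transition state.

Then the energy, and first the convention for it: what follows is electronic energy at ωB97M-V/def2-TZVP on geometries from B3LYP-D3(BJ)/def2-SVP in the gas phase wherever nothing else is named, with each barrier counted from the complex of the two partners. The bill for reaching the saddle point comes in three items: the 23.8 kcal/mol of electronic energy to distort partner A, the 7.0 kcal/mol of electronic energy to distort partner B and the electronic interaction energy of -12.6 kcal/mol between them add up to the barrier of 18.2 kcal/mol in electronic energy above the separated molecules at B3LYP-D3(BJ)/def2-SVP in the gas phase. The climb that matters for this step is a barrier of 30.0 kcal/mol in electronic energy above the complex of the two partners at ωB97M-V/def2-TZVP//B3LYP-D3(BJ)/def2-SVP in the gas phase. The blind forecast of 22.0 kcal/mol for the barrier in electronic energy above the complex of the two partners at ωB97M-V/def2-TZVP//B3LYP-D3(BJ)/def2-SVP in the gas phase was 8.0 kcal/mol too low. Past the saddle point the ring is closed, and the whole step comes with a reaction energy in electronic energy between the minima at the two ends of the path at ωB97M-V/def2-TZVP//B3LYP-D3(BJ)/def2-SVP in the gas phase that comes to -26.8 kcal/mol.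

On to the geometry, starting with the bond between the two carbons. The finished ring has C7-C2 at 1.54 Å at the product end of the path. The saddle point has C7-C2 at 2.30 Å at the transition state. The forecast of 2.35 Å for C7-C2 was 0.05 Å too long, which counts as a hit. On the oxygen side, the finished ring has C6-O9 at 1.37 Å at the product end of the path. The saddle point has C6-O9 at 1.68 Å at the transition state. The forecast of 1.85 Å for C6-O9 was 0.17 Å too long.

How far has each bond come? The saddle point shows a C7-C2 bond order of 0.34 and a C6-O9 bond order of 0.54. The two old double bonds stand at a C7-C6 bond order of 1.31 and a C2-O9 bond order of 1.41. C7-C2 stands at 35% of its change in bond order, and C6-O9 stands at 51% of its change in bond order. The two forming bonds have made 43% of their change in bond order on average. The blind forecast that the transition state would be central holds: the saddle point is central.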